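What sits on the atoms that will react? One reactant is `C/[N+:9]([CH2-:4])=[CH:1]/C`. Its nitrogen, N9, bears a methyl group and is joined to two carbons. C4 is a bare methylene end with the formal negative charge. C1 is double-bonded to the positively charged N9 and carries a methyl group and a hydrogen. The other reactant is `C[C:2]#[C:5]CO`, with a triple bond between C2 and C5, a methyl group on C2 and a hydroxymethyl group on C5.

Which bonds can form? C1 and C4 must each find one alkyne carbon, and the triple bond can be met in two orientations. Path 1 is drawn as `C/[N+:9]([CH2-:4])=[CH:1]/C.C[C:2]#[C:5]CO>>C[N:9]1[CH2:4][C:5](CO)=[C:2](C)[C@H:1]1C`. Here C1-C2 forms and C4-C5 forms, giving `C[C:2]1=[C:5](CO)[CH2:4][N:9](C)[C@@H:1]1C`, with the methyl-bearing C2 next to C1 and the hydroxymethyl-bearing C5 next to C4. Path 2 is drawn as `C/[N+:9]([CH2-:4])=[CH:1]/C.C[C:2]#[C:5]CO>>C[N:9]1[CH2:4][C:2](C)=[C:5](CO)[C@@H:1]1C`. Here C1-C5 forms and C4-C2 forms, giving `C[C:2]1=[C:5](CO)[C@H:1](C)[N:9](C)[CH2:4]1`, with the two ring substituents exchanged. Each drawn product is a five-membered ring with a double bond between the two former alkyne carbons. On both paths C1-N9 drops to a single bond.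

Which orientation should have the lower barrier? The forecaster reasoned that neither alkyne substituent would polarise the triple bond strongly. It judged that the placing of the groups at the two new bonds would carry the decision. The forecaster pictured C1 as the end with less room. It argued that path 1 would set the hydroxymethyl group beside the small methylene end and the two methyl groups beside each other. The forecaster thought that the oxygen would make C5 slightly more electrophilic, and that this would suit the charge-rich C4. Path 2 would reverse both preferences. The forecaster expected that path 1 would have the lower barrier.

Unless something else is named, barriers are counted from the separated molecules and given in electronic energy, in the gas phase, at ωB97M-V/def2-TZVP//B3LYP-D3(BJ)/def2-SVP. The blind forecast that path 1 would have the lower barrier does not hold: the barrier in electronic energy above the separated molecules at ωB97M-V/def2-TZVP//B3LYP-D3(BJ)/def2-SVP in the gas phase on path 1, 2.0 kcal/mol, and that on path 2, 1.9 kcal/mol, are about the same.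

What do the two transition states look like? On each path the reacting atoms form a ring of five atoms. Take path 1, where two new carbon-carbon bonds close the ring. C1-C2 at the transition state of path 1, 2.46 Å, and C4-C5, 2.48 Å, are about the same. The bond orders are of Wiberg's kind, in the IAO basis, at B3LYP-D3(BJ)/def2-SVP. On that measure, C1-C2 has covered 21% of the way to its product bond order at the transition state of path 1, and C4-C5 has covered 21% of the way to its product bond order. Set side by side, C1-C2 and C4-C5 are about equally far along at the transition state of path 1.

Path 2 pairs the ends the other way. C4-C2 at the transition state of path 2, 2.45 Å, is shorter than C1-C5, 2.49 Å. Its two new bonds have their own progress: C1-C5 has covered 20% of the way to its product bond order at the transition state of path 2, and C4-C2 has covered 22% of the way to its product bond order. By bond order, at the transition state of path 2, C4-C2 and C1-C5 are about equally far along.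

Where do these saddle points stand between reactants and product? The transition state is early in both paths.

How do the two drawn products compare in energy? The reaction energy in electronic energy between the separate, relaxed molecules of the two sides at ωB97M-V/def2-TZVP//B3LYP-D3(BJ)/def2-SVP in the gas phase on path 1, -85.1 kcal/mol, and that on path 2, -85.1 kcal/mol, are about the same.

Now the two barriers side by side. The barrier in electronic energy above the separated molecules at ωB97M-V/def2-TZVP//B3LYP-D3(BJ)/def2-SVP in the gas phase of path 2 and that of path 1 lie 0.1 kcal/mol apart, which counts as about the same. On these numbers, path 2 and path 1 lie too close to name a winner.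

Another pair of barriers comes from the same structures. The barrier in electronic energy above the separated molecules at B3LYP-D3(BJ)/def2-SVP in the gas phase on path 1, -0.7 kcal/mol, and that on path 2, -0.7 kcal/mol, are about the same.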